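`[H]/[N:2]=[CH:1]\N.C[CH:3]([NH2:7])[CH2:4]N`

Question: what does replacing the methyl group on C4 by an amino group do to the barrier and to the transition state of this group transfer?

The reacting atoms C1, N2, H7, N7, C3 and C4 form a ring of six atoms at the transition state. For the amino member the step is `[H]/[N:2]=[CH:1]\N.C[CH:3]([NH2:7])[CH2:4]N>>[H]/[N:7]=[CH:3]\C.N[CH:1]([NH2:2])[CH2:4]N`, for the methyl member `[H]/[N:2]=[CH:1]\N.C[CH2:4][CH:3](C)[NH2:7]>>[H]/[N:7]=[CH:3]\C.C[CH2:4][CH:1](N)[NH2:2]`. In the reactants C4 is bonded to C3 and H7 to N7. In the products C4 is bonded to C1 and the former H7 to N2. Two bonds form, C1-C4 and N2-H7, and two break, C4-C3 and H7-N7. The imine partner `[H]/N=C\N` is common to both members. The varied group stands on C4, an atom that gives up one bond and receives another. How high is each barrier? How far has each bond come at the saddle point, and what charge does C4 carry there?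

On the energies, barriers are counted from the separate reactants, each as the data set optimised it on its own; unless something else is named they are given in electronic energy, in the gas phase, at B3LYP-D3/TZVP. The energies are the RGD1 data set's own, at B3LYP-D3/TZVP; the set assigned each saddle point to its reaction with a trained classifier and reports no path followed from any of them at a DFT level; bond orders and charges are ours, at B3LYP-D3(BJ)/def2-SVP on the data set's geometries. For the barrier the calculation finds that from the methyl member to the amino member the barrier in electronic energy at B3LYP-D3/TZVP in the gas phase (above the separate reactants, each as the data set optimised it on its own) goes down by 3.5 kcal/mol, from 66.6 kcal/mol to 63.1 kcal/mol.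

For what comes next, by bond order is meant the Wiberg bond order in the IAO basis, by charge the IAO charge, at B3LYP-D3(BJ)/def2-SVP on the data set's geometries. The varied group stands on C4. The bonds to ask about are therefore those of this carbon, C1-C4 and C4-C3. In the amino member, at the transition state of the amino member, C4-C3 is further along than C1-C4. In the methyl member, at the transition state of the methyl member, C1-C4 is less advanced than C4-C3. Set side by side, the two members are about the same in the share of its change in bond order that C1-C4 has made, the share of its change in bond order that C4-C3 has made, the charge on C3, the charge on N7, the charge on H7, the charge on N2 and the charge on C1, all at the transition state.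

What of the charge on C4 itself? Computed, the charge on C4 at the transition state of the methyl member, -0.50 e, is more negative than that at the transition state of the amino member, -0.42 e.

Next comes the hydrogen H7, held between N7 and N2. For the breaking bond, the share of its change in bond order that H7-N7 has made at the transition state of the methyl member, 70%, is smaller than that at the transition state of the amino member, 77%. For the forming bond, the share of its change in bond order that N2-H7 has made at the transition state of the methyl member, 67%, is smaller than that at the transition state of the amino member, 74%. Within the methyl member, H7-N7 and C4-C3 are about equally far along at the transition state of the methyl member, and at the transition state of the methyl member, N2-H7 is further along than C1-C4. Within the amino member, H7-N7 is further along than C1-C4 at the transition state of the amino member, and at the transition state of the amino member, C1-C4 is less advanced than N2-H7.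

Where do the products stand in energy? Here the reaction energy in electronic energy at B3LYP-D3/TZVP in the gas phase (between the molecules of the two sides, each as the data set optimised it on its own) for the methyl member, 8.1 kcal/mol, is lower than that for the amino member, 11.7 kcal/mol.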